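The question: by what path does `C[CH:6]([N:9]1[O:5][CH2:4]1)[CH3:2]>>C/[CH:6]=[N:9]/[CH3:2].[O:5]=[CH2:4]` run, and how high is its barrier?

C6 carries a hydrogen, the methyl group C2, a second methyl group and N9. The reactant holds a three-membered ring. Its ring atoms are N9, O5 and C4. C2-N9 forms, while C6-C2, C4-N9 and N9-O5 break. C6-N9 rises to a double bond, and C4-O5 rises to a double bond. C4 and O5 end up in formaldehyde, `C=O`, and C6, N9 and C2 end up in the imine `C/C=N/C`.

From these structures one would expect the loss of both ring bonds to leave N9 bound only to C6. The forecaster reasoned that cutting the ring bonds would cost the most. The forecaster argued that the formation of formaldehyde would supply the driving force for the shift. It reasoned that the methyl group C2 could not move until N9 was short of electrons. The forecaster expected C4-N9 to change before C2-N9. The forecaster expected a path in two stages through one saddle point. The forecaster judged that the saddle point would resemble formaldehyde beside an electron-short nitrogen fragment, and it concluded that the transition state would be late. The forecaster reasoned that the barrier would have to pay for the scission of a nitrogen-oxygen bond and a carbon-nitrogen bond.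

Energies are given in electronic energy at B3LYP-D3(BJ)/def2-SVP in the gas phase, unless something else is named, and a barrier is counted from the minimum at the reactant end of the path. Charges are IAO charges and bond orders are Wiberg bond orders in the IAO basis.

The atoms to watch on the climb are C2, N9 and O5. 25% into the stretch of the path in which the bonds change, the electronic energy at B3LYP-D3(BJ)/def2-SVP in the gas phase stands at 54.8 kcal/mol above the minimum at the reactant end of the path; C2-N9 is 1.85 Å long (bond order 0.39), C6-C2 is 1.78 Å long (0.61), C4-N9 is 1.57 Å long (0.78), N9-O5 is 2.19 Å long (0.32).

Where does the transition state lie? The transition state comes at 29% of the stretch of the path in which the bonds change. As for its position, the blind forecast that the transition state would be late does not hold: judged by how far the bond changes have come, the transition state is central.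

At the saddle point the path shows a barrier of 56.0 kcal/mol in electronic energy above the minimum at the reactant end of the path at B3LYP-D3(BJ)/def2-SVP in the gas phase. Beside it stands a barrier of 56.6 kcal/mol in electronic energy above the minimum at the reactant end of the path at ωB97M-V/def2-TZVP//B3LYP-D3(BJ)/def2-SVP in the gas phase. On the height of the climb, the blind forecast of 55.0 kcal/mol for the barrier in electronic energy above the minimum at the reactant end of the path at B3LYP-D3(BJ)/def2-SVP in the gas phase came out 1.0 kcal/mol too low, which counts as a hit.

Do the bonds change together or one after the other? Along the path C6-C2 and C2-N9 change together. And the two ring bonds at N9? Along the path C4-N9 lags behind N9-O5. Turning to the sequence of C4-N9 and C2-N9, the blind forecast that C4-N9 would change before C2-N9 along the path is one that the numbers lean against: they put C2-N9 ahead, though not by enough on every measure for a firm call. The forecast that the path would run in two stages does not hold: the path has a single stage.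

The bonds to read next are C6-C2 and C4-N9. 75% into the stretch of the path in which the bonds change, the electronic energy at B3LYP-D3(BJ)/def2-SVP in the gas phase stands at 3.3 kcal/mol above the minimum at the reactant end of the path; C2-N9 is 1.46 Å long (bond order 1.00), C6-C2 is 2.25 Å long (0.02), C4-N9 is 2.07 Å long (0.27), N9-O5 is 2.66 Å long (0.12).

The point at 75% of that stretch is not the path's end: its energy stands 34.2 kcal/mol above the minimum at the product end of the path. The calculation gives a reaction energy in electronic energy between the minima at the two ends of the path at B3LYP-D3(BJ)/def2-SVP in the gas phase that comes to -30.9 kcal/mol.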